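`C1CC1/[CH:7]=[S+:6]/[O-:2].FC(F)(F)[C:5]#[CH:9]>>FC(F)(F)[C:5]1=[CH:9][C@@H:7](C2CC2)[S:6][O:2]1`

`CC(C)/[CH:7]=[S+:6]/[O-:2].FC(F)(F)[C:5]#[CH:9]>>CC(C)[C@H:7]1[S:6][O:2][C:5](C(F)(F)F)=[CH:9]1`

As drawn, from left to right, either reaction is a 1,3-dipolar cycloaddition of a sulfine (a thiocarbonyl oxide) to an alkyne.

Both reactions use the same alkyne and the same sulfine core. The alkyne is a terminal one: C9 carries a hydrogen and C5 carries a trifluoromethyl group. The sulfine is a chain of three atoms, C7 double-bonded to S6 and S6 singly bonded to O2, drawn with a positive charge on S6 and a negative charge on O2. In each reaction two new bonds form: C7-C9 closes at one end of the chain and O2-C5 closes at the other. C7-S6 drops to a single bond, and C9-C5, a triple bond in the alkyne, is drawn as a double bond in the product. The one change between the two reactions is the group on C7, an atom that takes a new bond; C7 carries one hydrogen as well. In the cyclopropyl member that group is a three-membered carbon ring, attached through one ring carbon. In the isopropyl member it is a carbon bearing two methyl groups. Each product is a neutral ring of five atoms, C7, S6, O2, C5 and C9, with the trifluoromethyl group on C5 and the varied group on C7, now a stereocentre.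

A gap is called only where it is larger than 1.0 kcal/mol; electronic energy and the level B3LYP-D3(BJ)/def2-SVP hold for every barrier here; a barrier means, for both members, the height above the separated molecules; each structure is the one optimised in the gas phase, and the solvent model is laid on it by a single point. For the cyclopropyl member the barrier in the gas phase is 9.6 kcal/mol, for the isopropyl member it is 9.2 kcal/mol; at 0.4 kcal/mol apart the two are too close to call. In a conductor-like polarizable continuum model of acetonitrile the barrier is 11.6 kcal/mol for the cyclopropyl member and 10.3 kcal/mol for the isopropyl member: the isopropyl member has the lower one, by 1.3 kcal/mol. The change from the gas phase to the conductor-like model of acetonitrile moves the cyclopropyl member's barrier by +2.0 kcal/mol and the isopropyl member's by +1.1 kcal/mol; the isopropyl member's barrier less the cyclopropyl member's makes a gap of -0.4 kcal/mol before the change and of -1.3 kcal/mol after, a move of 0.9 kcal/mol. Across 562 counted pairs of 457 reactions in this class, barriers move by 3.0 kcal/mol in the median, gaps by 0.4 kcal/mol, each taken without its sign; in eight of ten pairs the gap moves by 1.0 kcal/mol at most; 276 of the pairs have a gap that is called in the gas phase: in the conductor-like model of acetonitrile the order is kept in 221 of these, turned round in 1 and too close to call in 54; the count holds this pair too. Where a further pair of the class comes in, the gap in the gas phase carries over to the conductor-like model of acetonitrile as it is, within 1.0 kcal/mol in eight cases of ten; the barriers themselves move at least twice as far: 3.0 kcal/mol in the median against 0.4 kcal/mol; these numbers are on the change of medium alone, not on how true the continuum model is. This pair's own move of the gap, 0.9 kcal/mol, lies within the 1.0 kcal/mol of eight in ten; the order of the two is too close to call in the gas phase and called in the conductor-like model of acetonitrile, with the isopropyl member the lower.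

How often such an estimate holds was counted on some computed cases of the class; for further cases it may hold less often.

A basis as small as def2-SVP describes oxidised sulfur poorly. The gas-phase barriers are better taken from ωB97M-V/def2-TZVP, which on the same geometries gives 18.9 kcal/mol for the cyclopropyl member and 19.2 kcal/mol for the isopropyl member.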